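`N#CC[N:9]=[N+:4]=[N-:1].CO[C:6]#[C:3]C`

How high is the climb when this azide adds to this alkyne, and what does the top of that climb look like?

The forecaster's first thought on seeing the structures was that the methoxy group should push electron density onto the remote alkyne carbon C3 and leave C6 comparatively poor in electrons. Let us read the drawing properly before we follow that thought any further. The step drawn here, read from left to right, is a 1,3-dipolar cycloaddition of an azide to an alkyne. Partner A is `N#CC[N:9]=[N+:4]=[N-:1]`, which bears N1, N4 and N9, and partner B is `C[C:3]#[C:6]OC`, which bears C3 and C6.

In the azide, N4 stands between N1 and N9, N1 is the terminal nitrogen, and a cyanomethyl group sits on N9. The cyano group is joined to N9 through a methylene. The alkyne has a methoxy group on C6 and a methyl group on C3, and neither carbon of the triple bond bears a hydrogen. Two bonds form, N1-C6 and N9-C3. The product is drawn with a five-membered ring that carries all three groups, the methoxy group next to N1 and the methyl group next to the substituted N9.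

Now back to the reasoning from the structures. The forecaster reasoned that the cyano group should make the azide a somewhat better electron acceptor, with N1 as its most electrophilic end. The forecaster judged the pairing drawn here to be the electronically less natural one, because C3 would meet the internal N9 and not N1. The forecaster assumed that an alkyne of this type would demand a fairly costly transition state. The forecaster concluded that the mismatch would push the barrier toward the upper part of the usual range.

The same thinking extended to the two new bonds. The forecaster expected N9-C3 to be the more advanced of the two, since C3 should hold the larger share of the alkyne's donor density. N1-C6 should trail slightly, since it would join two atoms poor in electrons. Both distances should lie in the usual window for this kind of addition, and they should differ only slightly. The forecaster pictured a central transition state with the ring only partly closed.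

Now to your first question, the height of the climb. The level is ωB97M-V/def2-TZVP//B3LYP-D3(BJ)/def2-SVP in the gas phase and the energies are given in electronic energy, unless something else is named; a barrier is counted from the complex of the two partners. For this step the calculation gives a barrier of 28.6 kcal/mol in electronic energy above the complex of the two partners at ωB97M-V/def2-TZVP//B3LYP-D3(BJ)/def2-SVP in the gas phase. The blind forecast of 24.0 kcal/mol for the barrier in electronic energy above the complex of the two partners at ωB97M-V/def2-TZVP//B3LYP-D3(BJ)/def2-SVP in the gas phase came out 4.6 kcal/mol too low. Set beside that climb stands a reaction energy of -76.4 kcal/mol in electronic energy between the minima at the two ends of the path at ωB97M-V/def2-TZVP//B3LYP-D3(BJ)/def2-SVP in the gas phase.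

Before the geometry, one more question about the two molecules: which pair of frontier orbitals lies closer in energy? Here the calculation places the HOMO of partner B at -6.2 eV at B3LYP-D3(BJ)/def2-SVP and the LUMO of partner A at -1.6 eV at B3LYP-D3(BJ)/def2-SVP. The gap from the HOMO of partner A to the LUMO of partner B at B3LYP-D3(BJ)/def2-SVP, 9.4 eV, is larger than the gap from the HOMO of partner B to the LUMO of partner A at B3LYP-D3(BJ)/def2-SVP, 4.6 eV.

Your second question concerns the top of the climb, so let us take the two new bonds one at a time. The optimised structure there has N9-C3 measuring 2.27 Å at the transition state. The forecast of 2.18 Å for N9-C3 came out 0.09 Å too short, which counts as a hit. On the other side of the ring the structure has N1-C6 measuring 2.26 Å. The forecast of 2.28 Å for N1-C6 came out 0.02 Å too long, which counts as a hit. For scale, the finished ring has N9-C3 measuring 1.37 Å at the product end of the path and N1-C6 measuring 1.36 Å.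

Distances alone leave open how far the bonding has come, so we need a second measure. Bond orders are Wiberg bond orders in the IAO basis and charges are IAO charges, at B3LYP-D3(BJ)/def2-SVP. The two new bonds carry an N9-C3 bond order of 0.23 at the transition state and an N1-C6 bond order of 0.26. Among the old bonds the structure shows a C3-C6 bond order of 2.37 and an N4-N1 bond order of 2.15. Between the two molecules, partner B has given up 0.06 e of charge at the transition state, and partner A has taken up 0.06 e of charge at the transition state. Now set each new bond against its end point. N9-C3 has covered 19% of the way to its product bond order at the transition state, and N1-C6 has covered 20% of the way to its product bond order. On average the two forming bonds stand at 19% of their change in bond order. The blind forecast that the transition state would be central does not hold: this is an early transition state.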